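`CCOC(=O)/[C:7](=[CH:3]\COC[CH:1]=[CH2:4])[CH:8]=[CH2:9]`

Start with what sits on the reacting atoms, because you can read all of it from the drawing. C7 carries the ester group. It is joined to C3 by a double bond and to C8 by a single bond, and C8 is doubly bonded to the methylene end C9. C3 carries a methylene group, which leads through an oxygen atom and another methylene group to C1. C1 in turn is doubly bonded to the methylene end C4. Here is the step as drawn: `CCOC(=O)/[C:7](=[CH:3]\COC[CH:1]=[CH2:4])[CH:8]=[CH2:9]>>CCOC(=O)[C:7]1=[CH:8][CH2:9][CH2:4][C@@H:1]2COC[C@@H:3]21`. As drawn, from left to right, this step is an intramolecular Diels-Alder reaction.

Which bonds must change? C3-C1 forms and C9-C4 forms. C7-C8 rises to a double bond, while C3-C7, C8-C9 and C1-C4 each drop to a single bond. The drawn product has a six-membered carbon ring fused to a five-membered ring that holds the oxygen atom.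

What would you expect from the structures alone? The forecaster reasoned that the plain terminal alkene would offer no strong pairing with its partner. It expected the ester group to give only a modest push, and it expected the barrier of a thermal ring closure of a plain alkene. The forecaster thought the tether would hold C1 close to C3 from the outset. It also reasoned that C3 should be the more electrophilic terminus, so it expected C3-C1 to change before C9-C4. Both bonds were expected to form in one concerted event with no intermediate. The forecaster pictured a central transition state because the closure should be moderately exothermic.

Now walk the path with the calculation. Unless something else is named, barriers are counted from the minimum at the reactant end of the path and given in electronic energy, in the gas phase, at B3LYP-D3(BJ)/def2-SVP. One more convention: by bond order is meant the Wiberg bond order in the IAO basis, by charge the IAO charge. Watch C3-C1 and C9-C4: 3% of the way along the stretch of the path in which the bonds change, the electronic energy at B3LYP-D3(BJ)/def2-SVP in the gas phase lies 7.3 kcal/mol above the minimum at the reactant end of the path; C3-C1 measures 2.64 Å (bond order 0.06), C9-C4 measures 2.83 Å (0.05).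

Where does the transition state lie? The transition state lies at 48% of the stretch of the path in which the bonds change. The climb to that point comes out as a barrier that comes to 20.9 kcal/mol above the minimum at the reactant end of the path, in electronic energy at ωB97M-V/def2-TZVP//B3LYP-D3(BJ)/def2-SVP in the gas phase. Beside it stands a barrier that comes to 15.5 kcal/mol above the minimum at the reactant end of the path, in electronic energy at B3LYP-D3(BJ)/def2-SVP in the gas phase. The blind forecast of 24.0 kcal/mol for the barrier in electronic energy above the minimum at the reactant end of the path at B3LYP-D3(BJ)/def2-SVP in the gas phase came out 8.5 kcal/mol too high. On the place of the saddle point, the blind forecast that the transition state would be central does not hold: at the transition state the two forming bonds stand, on average, at 33% of their change in bond order; under 40% counts as early and over 60% as late, so it is early; the per cent of the stretch measures something else, the place on the way.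

Do the two new bonds change together or one after the other? The blind forecast that C3-C1 would change before C9-C4 along the path does not hold: along the path C9-C4 and C3-C1 change together. The forecast that the path would run in one stage holds: along the path the bonds change in one stage.

Look once more at C3-C1 and C9-C4: 97% of the way along the stretch of the path in which the bonds change, the electronic energy at B3LYP-D3(BJ)/def2-SVP in the gas phase lies 25.1 kcal/mol below the minimum at the reactant end of the path; C3-C1 measures 1.70 Å (bond order 0.90), C9-C4 measures 1.70 Å (0.94). At 97% of that stretch the path is not yet at its end: the energy there lies 12.5 kcal/mol above the minimum at the product end of the path. The whole step has a reaction energy that comes to -37.6 kcal/mol between the minima at the two ends of the path, in electronic energy at B3LYP-D3(BJ)/def2-SVP in the gas phase.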